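`C[N-:3][N+:6]#[C:5]C(F)(F)F.COC[CH:8]=[C:2](C)C>>COC[C@@H:8]1[C:5](C(F)(F)F)=[N:6][N:3](C)[C:2]1(C)C`

`C[N-:3][N+:6]#[C:5]C(F)(F)F.C[C:2](C)=[CH:8]C(=O)C(F)(F)F>>C[N:3]1[N:6]=[C:5](C(F)(F)F)[C@H:8](C(=O)C(F)(F)F)[C:2]1(C)C`

The two reactions shown share their class: either one, taken from left to right as drawn, is a 1,3-dipolar cycloaddition of a nitrile imine to an alkene.

Single change between the two drawings: the group on C8. The methoxymethyl member carries a methoxymethyl group there, bound through its methylene carbon; the trifluoroacetyl member carries a trifluoroacetyl group, bound through its carbonyl carbon.

Left-hand side, both members: two separate molecules. One is the nitrile imine, a chain of C5, N6 and N3, with a trifluoromethyl group on C5 and a methyl group on N3. C5 and N6 share a triple bond, N6 has a formal plus charge and N3 a formal minus charge. The other is the alkene, with a double bond between C8 and C2, two methyl groups on C2, and a hydrogen and the varied group on C8.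

Right-hand side, both members: one neutral molecule with a ring of five atoms, in the order C8, C5, N6, N3, C2. Two bonds form: C5-C8 and N3-C2. C8-C2 drops to a single bond. C5-N6 is drawn as a double bond here. The formal charges on N3 and N6 are gone. No atom leaves the molecule, and no drawn bond is lost outright.

Where the group sits: on the left, directly on C8, one end of the double bond; on the right, directly on C8, the ring atom bonded to C5 and C2. That makes it a substituent on an atom whose bonds change.

Two reaction energies within 1.0 kcal/mol of each other are too close to call; otherwise the more negative one is named as the lower; the same structures, those optimised at B3LYP-D3(BJ)/def2-SVP, are used at both levels; only the level changes; the reaction energies stay electronic and in the gas phase; one definition serves both members: right-hand side less left-hand side, taken between the separate, relaxed molecules of the two sides.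

At M06-2X/def2-TZVP the methoxymethyl member shows a reaction energy of -73.1 kcal/mol, the trifluoroacetyl member one of -62.8 kcal/mol; the difference comes to 10.3 kcal/mol, and the lower value belongs to the methoxymethyl member.

Taken at ωB97M-V/def2-TZVP, the reaction energy is -76.6 kcal/mol in the methoxymethyl member's case and -67.2 kcal/mol in the trifluoroacetyl member's; the difference comes to 9.4 kcal/mol, and the lower value belongs to the methoxymethyl member.

Subtracting the methoxymethyl member's reaction energy from the trifluoroacetyl member's gives the energy of a formal exchange: the trifluoroacetyl member's reaction forwards, the methoxymethyl member's backwards.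

Between M06-2X/def2-TZVP and ωB97M-V/def2-TZVP the shifts in reaction energy are -3.5 kcal/mol for the methoxymethyl member, -4.4 kcal/mol for the trifluoroacetyl member; that takes the difference from +10.3 kcal/mol to +9.4 kcal/mol: a change of 0.9 kcal/mol.

From 213 reactions of this class 178 pairs were formed and counted: the median shift of a reaction energy is 3.4 kcal/mol in size, the median change of a difference 0.2 kcal/mol; eight in ten differences change by 0.5 kcal/mol or less; of 120 pairs with a lower member at M06-2X/def2-TZVP, that member is still the lower at ωB97M-V/def2-TZVP in 114, the other one in none, and the call is too close in 6; this pair was itself counted for the class.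

For one more pair from the class, the difference at M06-2X/def2-TZVP serves as the estimate at ωB97M-V/def2-TZVP, to within 0.5 kcal/mol eight times out of ten; the ranking is kept in 114 of 120 ranked pairs; one reaction energy alone shifts by 3.4 kcal/mol in the median, at least double the 0.2 kcal/mol of a difference; the 0.5 kcal/mol reflects how the differences scatter, not how accurate either level is.

For this pair the rule is off by 0.9 kcal/mol, a miss outside the 0.5 kcal/mol that covers eight pairs in ten; the methoxymethyl member stays the lower member, at M06-2X/def2-TZVP and at ωB97M-V/def2-TZVP.

How often such an estimate holds was counted on some computed cases of the class; for further cases it may hold less often.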